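`[N-:7]=[N+:2]=[O:3].C/[CH:4]=[CH:5]/CC#N>>C[C@H:4]1[N:7]=[N:2][O:3][C@@H:5]1CC#N`

`[N-:7]=[N+:2]=[O:3].COC(OC)/[CH:5]=[CH:4]/C>>COC(OC)[C@@H:5]1[O:3][N:2]=[N:7][C@H:4]1C`

The two reactions drawn here belong to one class: read from left to right, each is a 1,3-dipolar cycloaddition of nitrous oxide to an alkene.

A single group separates the two reactions: C5 of the alkene bears a cyanomethyl group in the cyanomethyl member and a dimethoxymethyl group in the dimethoxymethyl member. The cyanomethyl group is a methylene carbon joined to a cyano group; the dimethoxymethyl group is one carbon joined to two methoxy oxygens and a hydrogen. Either group stands directly on C5, an atom that gains a bond in the reaction, and its own atoms take part in none of the bond changes as drawn. Everything else is shared. Nitrous oxide is a chain of three atoms, N7, N2 and O3, with N2 in the centre, a formal positive charge on N2 and a formal negative charge on N7. The alkene is trans-disubstituted: its double bond joins C4 and C5, and C4 carries a methyl group. Two bonds form, O3-C5 and N7-C4. O3-N2 drops to a single bond, and C5-C4 drops to a single bond; as drawn, no bond breaks outright. Each product is an uncharged five-membered ring, running C4, N7, N2, O3, C5, with a nitrogen-nitrogen double bond, the methyl group on C4 and the varied group on C5.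

Two barriers that lie 1.0 kcal/mol or less apart count as too close to call; a barrier means, for both members, the height above the separated molecules; the level and the medium stay the same throughout: B3LYP-D3(BJ)/def2-SVP, in the gas phase; no structure is optimised anew for the other kind of energy: geometries and harmonic frequencies are those of B3LYP-D3(BJ)/def2-SVP; the free energies are for 298.15 K, each molecule taken as an ideal gas at 1 atm; the free energy, unlike the electronic energy, counts that two separate molecules give up free motion to reach one saddle point.

The cyanomethyl member's barrier stands at 24.8 kcal/mol and the dimethoxymethyl member's at 23.1 kcal/mol in electronic energy: the dimethoxymethyl member has the lower barrier, by 1.7 kcal/mol.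

In free energy the barrier is 36.5 kcal/mol for the cyanomethyl member and 35.3 kcal/mol for the dimethoxymethyl member; between the two lies a gap of 1.2 kcal/mol, the dimethoxymethyl member being the lower.

Between electronic energy and free energy the two barriers move by +11.7 kcal/mol (the cyanomethyl member) and +12.2 kcal/mol (the dimethoxymethyl member); with its sign, as the dimethoxymethyl member's barrier less the cyanomethyl member's, the gap reads -1.7 kcal/mol and then -1.2 kcal/mol: a move of 0.5 kcal/mol.

For the 214 pairs counted in this class, which 201 reactions make up, barriers move by 12.1 kcal/mol in the median, gaps by 0.3 kcal/mol, each taken without its sign; in eight of ten pairs the gap moves by 0.7 kcal/mol at most; among the 120 pairs with a called gap in electronic energy the order is the same in free energy for 103, the other way round for none and too close to call for 17; this pair is one of those counted.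

If a further pair of this class is in question, the gap in free energy is estimated as the gap in electronic energy, plus or minus 0.7 kcal/mol in eight cases of ten; against a gap's 0.3 kcal/mol, a barrier's own median move is 12.1 kcal/mol: twice as much or more; how true the harmonic treatment is lies outside these numbers.

With 0.5 kcal/mol, the move of this pair's gap lies within the allowance of 0.7 kcal/mol; the pair's order holds: the dimethoxymethyl member has the lower barrier in electronic energy and in free energy.

How often such an estimate holds was counted on some computed cases of the class; for further cases it may hold less often.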